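`C/[N+:3]([CH2-:5])=[CH:7]\C#N.CN(C)[CH:9]=[CH2:8]`

Let me list the bonds. C7-C9 forms. C5-C8 forms. These are the two new bonds, and each joins one partner to the other. I keep them apart by their atoms.

Now the structures. The first partner is `C/[N+:3]([CH2-:5])=[CH:7]\C#N`. Its nitrogen N3 carries a formal positive charge and a methyl group. On one side of N3 sits C5, a methylene end with a formal negative charge. On the other side sits C7, drawn with a double bond to N3 and bearing the cyano group. The second partner is `CN(C)[CH:9]=[CH2:8]`. It has a carbon-carbon double bond. C9 bears the dimethylamino group. C8 is the plain methylene end.

The product is `CN(C)[C@@H:9]1[C@H:7](C#N)[N:3](C)[CH2:5][CH2:8]1`. I walk around its ring: C9, C7, N3, C5, C8, and back. That is a ring of five atoms. In the product C9-C8 drops to a single bond, and so does N3-C7. The cyano group and the dimethylamino group end up on neighbouring ring carbons. The shape of the transition state in the calculation is endo.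

What is open? Where on the path does the transition state lie? How high is it? Do the two new bonds change in step, or one after the other? I settle nothing yet. I walk the path.

I need conventions before any number. On the energies, what follows is electronic energy at B3LYP-D3(BJ)/def2-SVP in the gas phase wherever nothing else is named, with each barrier counted from the complex of the two partners. On the bonds, the bond orders are of Wiberg's kind, in the IAO basis.

I start on the climb and look at both gaps between the partners, the one at the cyano-bearing carbon and the one at the methylene end. The calculation finds that at 25% of the stretch of the path in which the bonds change the electronic energy at B3LYP-D3(BJ)/def2-SVP in the gas phase is 6.1 kcal/mol above the complex of the two partners, with C7-C9 at 2.89 Å (bond order 0.11), C5-C8 at 2.31 Å (0.26).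

Next I want the top itself. Where is it? In the computed path the transition state lies at 32% of the stretch of the path in which the bonds change. Its height comes out as a barrier of 6.9 kcal/mol in electronic energy above the complex of the two partners at B3LYP-D3(BJ)/def2-SVP in the gas phase. With the second functional on the same geometry I get a barrier of 10.5 kcal/mol in electronic energy above the complex of the two partners at ωB97M-V/def2-TZVP//B3LYP-D3(BJ)/def2-SVP in the gas phase.

Now I go past the top, toward the product end. I look at the same two contacts again, and at the energy against the complex. The optimised path has it that at 77% of the stretch of the path in which the bonds change the electronic energy at B3LYP-D3(BJ)/def2-SVP in the gas phase is 14.0 kcal/mol below the complex of the two partners, with C7-C9 at 2.20 Å (bond order 0.57), C5-C8 at 1.57 Å (0.94).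

One question is still open. I have two bonds and I want their sequence stated outright, for the whole path. I also want to know whether the path stops anywhere between the partners and the ring. On that, the path runs in one stage. As for the sequence, along the path C7-C9 lags behind C5-C8.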